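Start with what is drawn. The reactant `C=[CH:4][CH:9](C)[O:1][NH:6][CH:8]=O` has a carbon, C9, that carries four different things: a methyl group, a hydrogen, the vinyl carbon C4 and the oxygen O1. O1 is bonded on to N6, which bears one hydrogen and the formyl carbon C8. On one side of the oxygen-nitrogen link sits an allylic carbon, on the other a formamide.

The products are `[H]/[N:6]=[O+:1]/[CH-:9]C` and `C=[CH:4][CH:8]=O`. Reading the labels across, the vinyl group leaves C9 and ends up on the formyl carbon. C9-C4 breaks, N6-C8 breaks, and C8-C4 forms. The second product is simply the vinyl group joined to the aldehyde carbon. What stays behind is a three-atom chain C9, O1, N6, drawn with a positive charge on O1, a negative charge on C9, and a double bond between O1 and N6. The methyl group stays on C9 and the hydrogen stays on N6. The whole change is written as `C=[CH:4][CH:9](C)[O:1][NH:6][CH:8]=O>>[H]/[N:6]=[O+:1]/[CH-:9]C.C=[CH:4][CH:8]=O`.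

Two single bonds are given up, one new single bond is made, and one fragment is drawn with separated charges. How high is the barrier for such a swap? And how does the number depend on the level at which the energy is taken? The saddle point and the minima on both sides were optimised at B3LYP-D3(BJ)/def2-SVP, and the other levels are single points on those structures.

A word on conventions comes before any energy: unless something else is named, an energy here is an electronic energy at B3LYP-D3(BJ)/def2-SVP in the gas phase, and a barrier is counted from the minimum at the reactant end of the path.

For the barrier, taking the levels by name, keeping the structures of the saddle point and of the minima on both sides as B3LYP-D3(BJ)/def2-SVP gave them, the barrier in electronic energy above the minimum at the reactant end of the path in the gas phase is 80.5 kcal/mol at B3LYP-D3(BJ)/def2-SVP, 81.9 kcal/mol at B3LYP/def2-SVP, 82.4 kcal/mol at M06-2X/def2-TZVP and 81.5 kcal/mol at ωB97M-V/def2-TZVP.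

The reaction energies deserve their own look. At the geometry's own level the step shows a 55.1 kcal/mol reaction energy in electronic energy between the minima at the two ends of the path at B3LYP-D3(BJ)/def2-SVP in the gas phase. With the dispersion term left off, the calculation finds a 56.0 kcal/mol reaction energy in electronic energy between the minima at the two ends of the path at B3LYP/def2-SVP//B3LYP-D3(BJ)/def2-SVP in the gas phase. Next comes a 59.7 kcal/mol reaction energy in electronic energy between the minima at the two ends of the path at M06-2X/def2-TZVP//B3LYP-D3(BJ)/def2-SVP in the gas phase. The fourth level returns a 59.3 kcal/mol reaction energy in electronic energy between the minima at the two ends of the path at ωB97M-V/def2-TZVP//B3LYP-D3(BJ)/def2-SVP in the gas phase.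

How do the barriers stand against the geometry's own level? For the first of the single-point levels, set against B3LYP-D3(BJ)/def2-SVP, B3LYP/def2-SVP//B3LYP-D3(BJ)/def2-SVP raises the barrier, counted from the minimum at the reactant end of the path, by 1.4 kcal/mol, both in electronic energy in the gas phase. For the next, set against B3LYP-D3(BJ)/def2-SVP, M06-2X/def2-TZVP//B3LYP-D3(BJ)/def2-SVP raises the barrier, counted from the minimum at the reactant end of the path, by 1.9 kcal/mol, both in electronic energy in the gas phase.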